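`CC(C)(c1cccc(C(F)(F)F)c1)[C:8]#[CH:1].Cl[B:4](Cl)[Cl:5]>>CC(C)(c1cccc(C(F)(F)F)c1)/[C:8](=[CH:1]/[Cl:5])[B:4](Cl)Cl`

`CC(C)(c1ccc([N+](=O)[O-])cc1)[C:8]#[CH:1].Cl[B:4](Cl)[Cl:5]>>CC(C)(c1ccc([N+](=O)[O-])cc1)/[C:8](=[CH:1]/[Cl:5])[B:4](Cl)Cl`

As drawn, from left to right, either reaction is a haloboration of an alkyne, boron and the halogen adding to one side over four centres.

Same in both the 3-(trifluoromethyl)phenyl member and the 4-nitrophenyl member: a terminal alkyne meets a boron atom, B4, carrying three chlorines, one of them Cl5. The alkyne end is C1, which bears the hydrogen, and C8 is the inner alkyne carbon. C8 is bonded to a quaternary carbon that carries two methyl groups and a benzene ring. The bond changes are identical for the pair: C8-B4 forms, C1-Cl5 forms, and B4-Cl5 breaks. That makes two new bonds and one broken, with Cl5 passing from boron to the terminal carbon. The triple bond C8-C1 is drawn as a double bond on the product side.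

The one change is the substituent on the ring. The 3-(trifluoromethyl)phenyl member has a trifluoromethyl group meta to the ring carbon holding the quaternary carbon; the 4-nitrophenyl member has a nitro group para to that ring carbon. Either way the group sits on no atom that gains or loses a bond, and on no neighbour of one: the quaternary carbon and the ring stand between it and C8.

Each member gives a chlorinated alkene. C8 now holds B4, which keeps two chlorines, along with the quaternary carbon; C1 holds Cl5 and its hydrogen. As drawn, B4 and Cl5 are cis across the double bond.

Both kinds of energy rest on the geometries computed at B3LYP-D3(BJ)/def2-SVP, and the harmonic frequencies are computed there too; the numbers compared are barriers at B3LYP-D3(BJ)/def2-SVP in the gas phase; either member's barrier starts from the separated molecules; a gap is called only where it is larger than 1.0 kcal/mol; 298.15 K and 1 atm, ideal gas, are the conditions of the free energies; from two separated molecules a barrier in free energy also counts the free motion that is lost when the two move as one at the saddle point, which the electronic energy leaves out.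

The 3-(trifluoromethyl)phenyl member's barrier stands at 13.9 kcal/mol and the 4-nitrophenyl member's at 14.8 kcal/mol in electronic energy; the gap, 0.9 kcal/mol, is too close to call.

In free energy the calculation gives 27.0 kcal/mol for the 3-(trifluoromethyl)phenyl member and 28.1 kcal/mol for the 4-nitrophenyl member: the 3-(trifluoromethyl)phenyl member has the lower barrier, by 1.1 kcal/mol.

The barriers move by +13.1 kcal/mol for the 3-(trifluoromethyl)phenyl member and by +13.3 kcal/mol for the 4-nitrophenyl member between electronic energy and free energy; the 4-nitrophenyl member's barrier less the 3-(trifluoromethyl)phenyl member's makes a gap of +0.9 kcal/mol before the change and of +1.1 kcal/mol after, a move of 0.2 kcal/mol.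

With 52 pairs of 61 reactions of this class counted, the median size of a barrier's move is 12.6 kcal/mol, that of a gap's move 0.5 kcal/mol; 1.0 kcal/mol or less is the move of eight gaps in ten; of the 36 pairs whose gap is called in electronic energy, the order in free energy is the same in 34, the reverse in none and too close to call in 2; this pair is among those counted.

Where a further pair of the class comes in, what the gap is in electronic energy serves as the estimate in free energy, and eight of ten stay within 1.0 kcal/mol of that; against a gap's 0.5 kcal/mol, a barrier's own median move is 12.6 kcal/mol: twice as much or more; what is counted is what the change of the kind of energy does to a pair's gap, not the error of the harmonic treatment.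

For this pair the gap's move is 0.2 kcal/mol: within the 1.0 kcal/mol that covers eight cases of ten; in electronic energy the two are too close to call; in free energy the 3-(trifluoromethyl)phenyl member has the lower barrier.

How often such an estimate holds was counted on some computed cases of the class; for further cases it may hold less often.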